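The reacting carbons of the alkene can be read straight from the drawing. In `C1C[CH:3]=[C:7](C2OCCO2)C1` a five-membered carbocycle holds a double bond between C3 and C7. C3 carries one hydrogen. C7 carries none and bears a dioxolane ring instead, attached through the carbon that stands between the two oxygens. A ring methylene stands next to each alkene carbon. The other partner is diazomethane, `[CH2:4]=[N+:6]=[N-:9]`, with the methylene carbon C4 on the central nitrogen N6, which has the formal positive charge, and the terminal nitrogen N9, which has the formal negative charge.

Two bonds form on either path, one carbon-carbon and one carbon-nitrogen. Path 1, `[CH2:4]=[N+:6]=[N-:9].C1C[CH:3]=[C:7](C2OCCO2)C1>>C1C[C@@H:3]2[CH2:4][N:6]=[N:9][C@:7]2(C2OCCO2)C1`, joins C4 to C3 and N9 to C7 and ends in `C1C[C@@H]2CN=N[C@]2(C2OCCO2)C1`. Path 2, `[CH2:4]=[N+:6]=[N-:9].C1C[CH:3]=[C:7](C2OCCO2)C1>>C1C[C@@H:3]2[N:9]=[N:6][CH2:4][C@:7]2(C2OCCO2)C1`, joins C4 to C7 and N9 to C3 and ends in `C1C[C@@H:3]2[N:9]=[N:6][CH2:4][C@:7]2(C2OCCO2)C1`. In either product a new five-membered ring is fused to the carbocycle. C3-C7 drops to a single bond, and C4-N6 drops to a single bond as well. The drawn products differ in where N9 sits: on C7 from path 1, on C3 from path 2.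

The question is therefore one of orientation alone. The forecaster thought that C4 would be the nucleophilic end of diazomethane. The forecaster expected that C4 would seek out the open C3 and that the slim N9 would take the fully substituted C7. The forecaster argued that path 2 would run against both access and the polarization of the dipole. The forecaster expected that path 1 would have the lower barrier.

What follows is electronic energy at ωB97M-V/def2-TZVP on geometries from B3LYP-D3(BJ)/def2-SVP in the gas phase, with each barrier counted from the separated molecules, wherever nothing else is named. Concerning the two barriers, the blind forecast that path 1 would have the lower barrier does not hold: the barrier in electronic energy above the separated molecules at ωB97M-V/def2-TZVP//B3LYP-D3(BJ)/def2-SVP in the gas phase on path 1, 14.7 kcal/mol, and that on path 2, 15.4 kcal/mol, are about the same.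

The geometries of the two saddle points come next. On each path the reacting atoms form a ring of five atoms. The optimised structure on path 1 has lengths of 2.24 Å for C4-C3 and 2.35 Å for N9-C7 at the transition state of path 1. Bond orders are Wiberg bond orders in the IAO basis, at B3LYP-D3(BJ)/def2-SVP. How far have these two bonds come? C4-C3 stands at 35% of its change in bond order at the transition state of path 1, and N9-C7 stands at 26% of its change in bond order.

Path 2 brings the other pairing of atoms, and its optimised structure has lengths of 2.26 Å for C4-C7 and 2.28 Å for N9-C3 at the transition state of path 2. The same question applies here: C4-C7 stands at 34% of its change in bond order, and N9-C3 stands at 30% of its change in bond order. Within this pair of bonds, C4-C7 and N9-C3 are about equally far along at the transition state of path 2. Seen along the reaction coordinate, the transition state is early in both paths.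

The fork itself can now be judged. The barrier in electronic energy above the separated molecules at ωB97M-V/def2-TZVP//B3LYP-D3(BJ)/def2-SVP in the gas phase of path 2 and that of path 1 lie 0.7 kcal/mol apart, which counts as about the same. For this pair of orientations, path 1 and path 2 lie too close to name a winner. Those two saddle points carry a second pair of numbers as well: the barrier in electronic energy above the separated molecules at B3LYP-D3(BJ)/def2-SVP in the gas phase on path 1, 10.8 kcal/mol, and that on path 2, 11.1 kcal/mol, are about the same. Beyond the saddle points stand the two fused products, and the reaction energy in electronic energy between the separate, relaxed molecules of the two sides at ωB97M-V/def2-TZVP//B3LYP-D3(BJ)/def2-SVP in the gas phase on path 1, -43.6 kcal/mol, and that on path 2, -43.3 kcal/mol, are about the same.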